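`C[BH-:1](C)[N+:7](c1cc(F)cc(F)c1)=[CH2:6]`

Notes to self on this step. Start with the left side. B1 carries two methyl groups and the hydrogen H1, and it is bonded to N7. N7 carries a phenyl ring with two fluorines, each meta to N7, and it is double-bonded to the methylene carbon C6. Formal charges as drawn: minus on B1, plus on N7. The atoms in play make a short chain: H1 on B1, B1 on N7, N7 on C6.

The step as drawn: `C[BH-:1](C)[N+:7](c1cc(F)cc(F)c1)=[CH2:6]>>C[B:1](C)[N:7](c1cc(F)cc(F)c1)[CH3:6]`

On the right, the former H1 sits on C6, which now carries three hydrogens, and C6 is a methyl carbon on N7. B1 keeps its two methyl groups and has three neighbours, and neither B1 nor N7 bears a formal charge there. Reading the two sides against each other: H1-C6 forms, B1-H1 breaks, and C6-N7 drops to a single bond.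

As drawn, from left to right, this step is a hydride shift from boron to carbon in the Lewis adduct of a borane and an imine. The step starts from the Lewis adduct of the borane and the imine, and the B-N bond stays; this calculation treats that adduct alone, in the gas phase.

What follows is electronic energy at B3LYP-D3(BJ)/def2-SVP in the gas phase wherever nothing else is named, with each barrier counted from the minimum at the reactant end of the path. Bond orders are Wiberg bond orders in the IAO basis.

Three things are open now: the height of the barrier, the place of the transition state on the path, and how far the forming and breaking bonds have come there. H1 is the atom to keep in view.

How high is the barrier for taking H1 from B1 to C6? The calculation gives a barrier in electronic energy above the minimum at the reactant end of the path at B3LYP-D3(BJ)/def2-SVP in the gas phase that comes to 22.6 kcal/mol. Beside it stands a barrier in electronic energy above the minimum at the reactant end of the path at ωB97M-V/def2-TZVP//B3LYP-D3(BJ)/def2-SVP in the gas phase that comes to 23.3 kcal/mol.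

Where on the path does the transition state lie? The transition state comes at 22% of the stretch of the path in which the bonds change.

How far have the forming and breaking bonds come there, measured in bond order? The two forming and breaking bonds have made 14% of their change in bond order at the transition state, on average: by that measure (under 40% early, over 60% late) it is early; where it lies on the way, in per cent of the stretch, is another measure.

Now the atoms themselves: H1, C6 and B1, read through H1-C6 and B1-H1. At 23% of the stretch of the path in which the bonds change the electronic energy at B3LYP-D3(BJ)/def2-SVP in the gas phase is 22.6 kcal/mol above the minimum at the reactant end of the path, with H1-C6 at 1.91 Å (bond order 0.11), B1-H1 at 1.26 Å (0.77).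

Then back to H1-C6 and B1-H1. At 94% of that stretch the energy is -13.1 kcal/mol, with H1-C6 at 1.12 Å (bond order 0.87), B1-H1 at 1.92 Å (0.06). The point at 94% of that stretch is not the path's end: its energy stands 27.1 kcal/mol above the minimum at the product end of the path. Overall the step shows a -40.2 kcal/mol reaction energy in electronic energy between the minima at the two ends of the path at B3LYP-D3(BJ)/def2-SVP in the gas phase.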